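Let us start with what the drawing tells us. The six-membered ring `C[c:1]1[n:10][n:4][cH:8][n:2][n:11]1` has four nitrogens and two carbons. C1 carries a methyl group and sits between N10 and N11. C8 carries only hydrogen and sits between N4 and N2. The partner is the alkyne `FC(F)(F)[C:6]#[CH:3]`, where C6 bears the trifluoromethyl group and C3 bears a hydrogen. In the product `C[C@:1]12[N:10]=[N:4][C@H:8]([N:2]=[N:11]1)[C:6](C(F)(F)F)=[CH:3]2` two new carbon-carbon bonds appear: C1-C3 forms and C8-C6 forms. The methyl-bearing ring carbon meets the hydrogen end of the alkyne, and the hydrogen-bearing ring carbon meets the trifluoromethyl end. The triple bond C3-C6 drops to a double bond, and the result is a bicycle with two nitrogen-nitrogen bridges between C1 and C8.

What would one expect from these structures alone? The forecaster reasoned that the ring would want a partner with plenty of electron density to give. It thought that the trifluoromethyl group would pull density out of the triple bond, and it thought that an alkyne would be a stiff partner in any case. The barrier was therefore expected to lie above that of an easier partner, while the forecaster held that the ring would still react readily. On the sequence, the forecaster judged that C8 should be the more open and more electrophilic ring carbon, and it expected C8-C6 to change before C1-C3. The forecaster argued that a strongly energy-releasing reaction should have an early transition state. It also expected a single stage with no intermediate on the way to the bicycle.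

Now we walk the path, and we need our conventions on the board. For the energies, barriers are counted from the complex of the two partners; unless something else is named they are given in electronic energy, in the gas phase, at B3LYP-D3(BJ)/def2-SVP. For the bonds, by bond order is meant the Wiberg bond order in the IAO basis, by charge the IAO charge.

We look at the two gaps between ring carbons and alkyne carbons on the reactant side of the stretch. The calculation gives a point there: 25% into the stretch of the path in which the bonds change, the electronic energy at B3LYP-D3(BJ)/def2-SVP in the gas phase stands at 15.9 kcal/mol above the complex of the two partners; C1-C3 is 2.39 Å long (bond order 0.14), C8-C6 is 2.36 Å long (0.15).

Where is the top? According to the calculation, the transition state comes at 41% of the stretch of the path in which the bonds change. The climb comes out in the calculation as an 18.4 kcal/mol barrier in electronic energy above the complex of the two partners at B3LYP-D3(BJ)/def2-SVP in the gas phase. On the same geometry the calculation also gives a 20.6 kcal/mol barrier in electronic energy above the complex of the two partners at ωB97M-V/def2-TZVP//B3LYP-D3(BJ)/def2-SVP in the gas phase. On the height, the blind forecast of 23.0 kcal/mol for the barrier in electronic energy above the complex of the two partners at B3LYP-D3(BJ)/def2-SVP in the gas phase came out 4.6 kcal/mol too high. On the position, the blind forecast that the transition state would be early holds: judged by how far the bond changes have come, the transition state is early.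

Do the two new bonds differ at the top? According to the calculation, C8-C6 and C1-C3 are about equally far along at the transition state. On the sequence, the blind forecast that C8-C6 would change before C1-C3 along the path stays open: the calculation does not settle it.

Next we look at the same two contacts on the product side of the top. The calculation gives a point there: 76% into the stretch of the path in which the bonds change, the electronic energy at B3LYP-D3(BJ)/def2-SVP in the gas phase stands at -6.3 kcal/mol above the complex of the two partners; C1-C3 is 1.84 Å long (bond order 0.78), C8-C6 is 1.77 Å long (0.79).

What remains is the shape of the whole path, and there the blind forecast that the path would run in one stage holds: along the path the bonds change in one stage.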